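Let us put the step on the board: `C/[N+:7]([O-:5])=[CH:8]/c1ccccc1F.FC[C:3]#[CH:9]>>C[N:7]1[O:5][CH:9]=[C:3](CF)[C@H:8]1c1ccccc1F`.

Two bonds have to be made, C8-C3 and O5-C9, and as drawn none has to be broken outright. On the left, N7 carries the positive charge and O5 the negative one. C8-N7 drops to a single bond. C3-C9 is a triple bond in the left-hand drawing and a double bond in the right-hand one. Now we read the groups. N7 bears the methyl group, C8 bears the ortho-fluorophenyl ring and its hydrogen, C3 bears the fluoromethyl group, and C9 bears its hydrogen. Walking around the product, we pass N7, O5, C9, C3 and C8, a ring of five atoms with no formal charges left.

The step drawn here, read from left to right, is a 1,3-dipolar cycloaddition of a nitrone to an alkyne.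

We locate the saddle point and the minima on both sides by optimisation at B3LYP-D3(BJ)/def2-SVP, and at that saddle point the reacting atoms form a ring of five atoms. Every other level we use is a single point on those same structures. How high is the barrier at the level of the geometry? What do the other levels give for this saddle point, and how far does each number differ?

Here the level is B3LYP-D3(BJ)/def2-SVP in the gas phase, energies are told in electronic energy and a barrier is measured from the separated molecules, save where something else is named. The calculation gives a barrier that comes to 8.9 kcal/mol in electronic energy above the separated molecules at B3LYP-D3(BJ)/def2-SVP in the gas phase. We change the functional and keep the basis set, and this saddle point carries a barrier that comes to 7.6 kcal/mol in electronic energy above the separated molecules at PBE0-D3(BJ)/def2-SVP//B3LYP-D3(BJ)/def2-SVP in the gas phase. We change both functional and basis set, and we have a barrier that comes to 14.3 kcal/mol in electronic energy above the separated molecules at ωB97X-D/6-311+G(d,p)//B3LYP-D3(BJ)/def2-SVP in the gas phase.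

Now we look at the whole step, from the two molecules on the left to the ring on the right. For that comparison we start with a -47.4 kcal/mol reaction energy in electronic energy between the separate, relaxed molecules of the two sides at B3LYP-D3(BJ)/def2-SVP in the gas phase. Taking the levels in the same order, we write down a -54.5 kcal/mol reaction energy in electronic energy between the separate, relaxed molecules of the two sides at PBE0-D3(BJ)/def2-SVP//B3LYP-D3(BJ)/def2-SVP in the gas phase. The remaining entry on our board is a -46.6 kcal/mol reaction energy in electronic energy between the separate, relaxed molecules of the two sides at ωB97X-D/6-311+G(d,p)//B3LYP-D3(BJ)/def2-SVP in the gas phase.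

How far does each barrier stand from the one at the level of the geometry? We keep the same order of levels. In electronic energy in the gas phase, the change from B3LYP-D3(BJ)/def2-SVP to PBE0-D3(BJ)/def2-SVP//B3LYP-D3(BJ)/def2-SVP lowers the barrier, counted from the separated molecules, by 1.3 kcal/mol. Next in that order, in electronic energy in the gas phase, the change from B3LYP-D3(BJ)/def2-SVP to ωB97X-D/6-311+G(d,p)//B3LYP-D3(BJ)/def2-SVP raises the barrier, counted from the separated molecules, by 5.4 kcal/mol.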